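`C/[N:8]=[C:9](C)/[C:7](N)=[C:3](/C)N`

Methyl groups sit on N8, C9 and C3 and amino groups sit on C7 and C3 in the step `C/[N:8]=[C:9](C)/[C:7](N)=[C:3](/C)N>>C[N:8]1[C:9](C)=[C:7](N)[C@:3]1(C)N`. What is called its class here: steps of two public data sets, computed anew, whose bonds form, break and change in order between the same elements and in the same pattern as this one's. The reactant is an open chain whose backbone runs N8, C9, C7, C3, with a carbon-nitrogen double bond between N8 and C9, a single bond between C9 and C7, and a carbon-carbon double bond between C7 and C3. The nitrogen N8 is an imine nitrogen with two neighbours, its methyl carbon and C9. C9 has three neighbours: N8, its methyl carbon and C7. C7 carries its amino group beside C9 and C3. C3, at the other end of the backbone, has three neighbours: C7, its methyl carbon and its amino nitrogen. Both structures are drawn neutral, with no formal charge, and reactant and product are isomers. The two ends of the backbone, N8 and C3, become bonded: C3-N8 forms as a new bond. C9-N8 drops to a single bond, C7-C9 rises to a double bond, and C7-C3 drops to a single bond. No bond breaks and no hydrogen moves; the three methyl groups and the two amino groups stay on the atoms that carry them in the reactant. At the saddle point the reacting atoms form a ring of four atoms. The product contains a new four-membered ring of N8, C9, C7 and C3, whose one double bond lies between C7 and C9; N8 now bears its methyl group, C9 and C3, and C3 now bears a methyl group, an amino group, N8 and C7, and is drawn as a stereocentre. Both barriers are electronic energies in the gas phase, counted from the minimum at the reactant end of the path, on geometries from B3LYP-D3(BJ)/def2-SVP. Between B3LYP/def2-SVP and B3LYP-D3(BJ)/def2-SVP this step's barrier moves by -0.3 kcal/mol: from 44.5 kcal/mol to 44.2 kcal/mol. Over 261 steps of the class, computed alike, that change has a median of -0.1 kcal/mol; its middle eight tenths run from -0.7 kcal/mol to +0.4 kcal/mol: this step lies inside that span. Between B3LYP/def2-SVP and B3LYP-D3(BJ)/def2-SVP the class's median move is small, -0.1 kcal/mol: on a next step of this class computed alike it is the allowance that counts: 0.6 kcal/mol around the barrier at B3LYP/def2-SVP with the median added, as in eight of ten or more of these steps. For this step too the sum came within the allowance: 44.4 kcal/mol, 0.2 kcal/mol from its barrier at B3LYP-D3(BJ)/def2-SVP; with nothing added the two barriers lie 0.3 kcal/mol apart; this step is itself among the 261 steps counted.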